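Which groups sit on or next to the reacting atoms of `O=[N+]([O-])c1cccc(S[C:6]([O:9][CH2:2][CH:5]=[CH2:7])=[S:8])c1>>O=[N+]([O-])c1cccc(S[C:6](=[O:9])[S:8][CH2:7][CH:5]=[CH2:2])c1`?

The step drawn here, read from left to right, is a concerted [3,3] rearrangement of an O-allylic thiono compound to the S-allylic thiolo compound.

In the reactant, C6 carries no hydrogen and bears three heteroatoms: S8 through a double bond, O9 through a single bond, and a second sulfur through a single bond. That second sulfur links C6 to a benzene ring, and a nitro group stands meta to it on the ring. O9 bears the allyl chain. C2 is the methylene carbon on O9, C5 is the chain's middle carbon with one hydrogen, and C7 is the terminal methylene carbon, double-bonded to C5.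

Which bonds change, and what is new in the product? S8-C7 forms and O9-C2 breaks, and the allyl chain now stands on S8 through C7. C6-O9 rises to a double bond and S8-C6 drops to a single bond. C6 is now a carbonyl carbon with a sulfur on each side. C2-C5 rises to a double bond and C5-C7 drops to a single bond. C2 is now the terminal methylene carbon, and C7 is the methylene carbon on sulfur.

What shape do the reacting atoms take at the saddle point? There S8, C6, O9, C2, C5 and C7 form a ring of six atoms, and its shape is a boat.

The geometries come from B3LYP-D3(BJ)/def2-SVP; the barriers, electronic energies in the gas phase, count from the reactant at its lowest located minimum. Between M06-2X/def2-TZVP and ωB97M-V/def2-TZVP this step's barrier moves by -1.0 kcal/mol: from 29.4 kcal/mol to 28.4 kcal/mol. For that change the class's median is -1.1 kcal/mol over 201 steps computed alike; eight of ten lie between -1.5 kcal/mol and -0.6 kcal/mol; this step lies inside that span. For a next step computed alike expect the barrier at ωB97M-V/def2-TZVP within 0.5 kcal/mol of its barrier at M06-2X/def2-TZVP plus the class's median: of the steps counted, eight of ten or more bear that out. This step itself: 29.4 kcal/mol at M06-2X/def2-TZVP against 28.4 kcal/mol at ωB97M-V/def2-TZVP, 1.0 kcal/mol apart; with the median added 28.3 kcal/mol, 0.1 kcal/mol apart: within the allowance. The 201 steps counted include this step.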